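How high is the barrier of this step, and how far does it depend on the kind of calculation?

Start with what sits on the reacting atoms in the drawing, `COC(=O)[C:9]([C:2](C(C)C)=[CH2:4])=[N+:7]=[N-:1]>>COC(=O)[C:9]1=[C:2](C(C)C)[CH2:4][N:1]=[N:7]1`: C9 carries a methyl ester group and the two diazo nitrogens, and its neighbour C2 carries an isopropyl group and the methylene end C4. As drawn, from left to right, this step is a 1,5-electrocyclisation of a vinyldiazo compound to a 3H-pyrazole.

The reactant is one open chain, and the atoms that take part run along it as C4, C2, C9, N7 and N1. C4 bears two hydrogens and is joined to C2 by a double bond. C2 and C9 bear no hydrogen, and the bond between them is drawn single. The drawing puts a formal positive charge on N7, the inner nitrogen, and a formal negative charge on N1, the terminal nitrogen. C4 and N1 are the two ends of the chain, and the reactant has no bond between them.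

In this step C4-N1 forms, so the chain closes on itself. C4 keeps its two hydrogens and now bears N1, and C4-C2 drops to a single bond. C2-C9 rises to a double bond, which now joins the carbon with the isopropyl group to the carbon with the ester group, and C9-N7 drops to a single bond. The product is a five-membered ring of three carbons and two nitrogens, with the two nitrogens joined by a double bond and no formal charge left on either.

Geometries from B3LYP-D3(BJ)/def2-SVP; on them electronic energies in the gas phase, barriers from the reactant at its lowest located minimum. The barrier of this step: 25.9 kcal/mol at B3LYP-D3(BJ)/def2-SVP; 26.9 kcal/mol at ωB97M-V/def2-TZVP; the move, +1.0 kcal/mol. For that change the class's median is +0.5 kcal/mol over 54 steps computed alike; eight of ten lie between -0.5 kcal/mol and +1.0 kcal/mol; this step lies at the upper edge of that span. Between B3LYP-D3(BJ)/def2-SVP and ωB97M-V/def2-TZVP the class's median move is small, +0.5 kcal/mol: on a next step of this class computed alike it is the allowance that counts: 1.0 kcal/mol around the barrier at B3LYP-D3(BJ)/def2-SVP with the median added, as in eight of ten or more of these steps. For this step too the sum came within the allowance: 26.4 kcal/mol, 0.5 kcal/mol from its barrier at ωB97M-V/def2-TZVP; without the median added the miss is 1.0 kcal/mol; this step is one of the 54 steps counted.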